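In `C[C:3](=O)[O:9]/[CH:8]=[CH:7]\[C:5](c1cc(F)cc(F)c1)=[O:2]>>C[C:3](=O)[O:2]/[C:5](c1cc(F)cc(F)c1)=[CH:7]\[CH:8]=[O:9]`, two bonds have to change: O2-C3 forms and O9-C3 breaks. The step drawn here, read from left to right, is a 1,5-shift of an acyl group between the two oxygens of an enol ester of a 1,3-dicarbonyl compound.

What else has to be accounted for? Reading the drawn structures, C5-C7 rises to a double bond and C8-O9 rises to a double bond, while O2-C5 drops to a single bond and C7-C8 drops to a single bond. The acyl carbon C3 starts on the oxygen attached to C8 and ends on the oxygen attached to C5. The difluorophenyl ring stays on C5.

Where do the structures come from? The saddle point and the minima on both sides were optimised at B3LYP-D3(BJ)/def2-SVP, and every other level here is a single point on those structures. A careful reader then has three things to ask. How far does the barrier differ from level to level? How high is it at each level? What reaction energy does each level give?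

What follows is electronic energy at B3LYP-D3(BJ)/def2-SVP in the gas phase wherever nothing else is named, with each barrier counted from the reactant at its lowest located minimum.

A sceptic starts with the basis set. What does replacing it do, with the method kept?

In electronic energy in the gas phase, the change from B3LYP-D3(BJ)/def2-SVP to B3LYP-D3(BJ)/6-31G(d)//B3LYP-D3(BJ)/def2-SVP moves the barrier, counted from the reactant at its lowest located minimum, by 0.0 kcal/mol, which counts as about the same.

And a second replacement of the basis set?

In electronic energy in the gas phase, the change from B3LYP-D3(BJ)/def2-SVP to B3LYP-D3(BJ)/def2-TZVP//B3LYP-D3(BJ)/def2-SVP moves the barrier, counted from the reactant at its lowest located minimum, by 0.7 kcal/mol, which counts as about the same.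

What happens when the method changes as well?

In electronic energy in the gas phase, the change from B3LYP-D3(BJ)/def2-SVP to PBE0-D3(BJ)/def2-TZVP//B3LYP-D3(BJ)/def2-SVP raises the barrier, counted from the reactant at its lowest located minimum, by 1.5 kcal/mol.

A further method on that basis set needs the same check.

In electronic energy in the gas phase, the change from B3LYP-D3(BJ)/def2-SVP to ωB97M-V/def2-TZVP//B3LYP-D3(BJ)/def2-SVP raises the barrier, counted from the reactant at its lowest located minimum, by 3.1 kcal/mol.

One level remains, with another method on the basis set of the original optimisation.

In electronic energy in the gas phase, the change from B3LYP-D3(BJ)/def2-SVP to ωB97X-D/def2-SVP//B3LYP-D3(BJ)/def2-SVP raises the barrier, counted from the reactant at its lowest located minimum, by 3.7 kcal/mol.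

How high, then, does the saddle point stand at each level?

Keeping the structures of the saddle point and of the minima on both sides as B3LYP-D3(BJ)/def2-SVP gave them, the barrier in electronic energy above the reactant at its lowest located minimum in the gas phase is 13.6 kcal/mol at B3LYP-D3(BJ)/def2-SVP, 13.6 kcal/mol at B3LYP-D3(BJ)/6-31G(d), 14.3 kcal/mol at B3LYP-D3(BJ)/def2-TZVP, 15.1 kcal/mol at PBE0-D3(BJ)/def2-TZVP, 16.7 kcal/mol at ωB97M-V/def2-TZVP and 17.2 kcal/mol at ωB97X-D/def2-SVP.

The two ends of the step still need checking on their own. What energy separates the two sides at each level? For the level of the optimisation, the calculation gives a reaction energy of 1.5 kcal/mol in electronic energy between the separate, relaxed molecules of the two sides at B3LYP-D3(BJ)/def2-SVP in the gas phase. With the basis set replaced comes a reaction energy of 1.9 kcal/mol in electronic energy between the separate, relaxed molecules of the two sides at B3LYP-D3(BJ)/6-31G(d)//B3LYP-D3(BJ)/def2-SVP in the gas phase, and with the second replacement comes a reaction energy of 2.4 kcal/mol in electronic energy between the separate, relaxed molecules of the two sides at B3LYP-D3(BJ)/def2-TZVP//B3LYP-D3(BJ)/def2-SVP in the gas phase. The next method brings a reaction energy of 3.3 kcal/mol in electronic energy between the separate, relaxed molecules of the two sides at PBE0-D3(BJ)/def2-TZVP//B3LYP-D3(BJ)/def2-SVP in the gas phase. After it stands a reaction energy of 2.9 kcal/mol in electronic energy between the separate, relaxed molecules of the two sides at ωB97M-V/def2-TZVP//B3LYP-D3(BJ)/def2-SVP in the gas phase. The remaining level gives a reaction energy of 2.7 kcal/mol in electronic energy between the separate, relaxed molecules of the two sides at ωB97X-D/def2-SVP//B3LYP-D3(BJ)/def2-SVP in the gas phase.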